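`CC(C)[N:8]=[C:6]=O.O=[CH2:9]`

Which bonds among the atoms C6, C9, N8 and H9 have to be made and broken in `CC(C)[N:8]=[C:6]=O.O=[CH2:9]>>CC(C)[NH:8][C:6](=O)[CH:9]=O`? Sorted by what happens to the bonds, this step stands with steps that start from two molecules, from a public data set, recomputed at one level, in which likewise a carbon-carbon bond forms, a hydrogen-nitrogen bond forms, a carbon-hydrogen bond breaks and a carbon-nitrogen double bond becomes a single bond. Of a structure only the changing bonds, and which of them have an atom in common, decide on membership; 10 non-hydrogen atoms is the largest member's size.

What are the two molecules? The first, `CC(C)[N:8]=[C:6]=O`, is isopropyl isocyanate: N8 bears the isopropyl group through its secondary carbon, which carries two methyl groups, and a double bond joins N8 to C6. C6 has a second double bond, to oxygen, and no other substituent. The second, `[CH2:9]=O`, is formaldehyde: C9 bears a double bond to oxygen and two hydrogens, of which H9 is one.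

Which bonds change, and between which atoms? C6-C9 forms and joins the isocyanate carbon to the carbon of formaldehyde. C9-H9 breaks. N8-H9 forms, and H9 ends on the nitrogen. N8-C6 drops to a single bond. At the saddle point the reacting atoms C6, C9, H9 and N8 form a ring of four atoms.

What is new in the product, `CC(C)[NH:8][C:6](=O)[CH:9]=O`? It is an amide: N8 now bears the former H9, the isopropyl group and C6. C6 bears its oxygen, N8 and C9, and C9, with its own oxygen and the remaining hydrogen, is an aldehyde carbon.

In this class two molecules meet at the saddle point; level, geometries and harmonic frequencies: B3LYP-D3(BJ)/def2-SVP; ideal gases, 298.15 K, 1 atm each; barriers count from the separated molecules. A free energy of activation holds more than the electronic barrier: the changes in zero-point energy and thermal enthalpy, and the entropy change times minus the temperature. +7.8 kcal/mol: that is the correction of this step, whose barrier is 64.9 kcal/mol in electronic energy and 72.7 kcal/mol in free energy. Two molecules become one unit at the saddle point, so free motion turns into vibration: the entropy term alone comes to +10.5 kcal/mol. 75 steps counted for the class: a median correction of +9.0 kcal/mol, four in five between +7.4 kcal/mol and +11.2 kcal/mol; this step's correction lies inside that range. The rule to carry over: electronic barrier plus 9.0 kcal/mol gives the barrier in free energy, within 2.2 kcal/mol for at least four in five counted steps. On this step the rule predicts 73.9 kcal/mol, the calculation finds 72.7 kcal/mol, 1.2 kcal/mol away, inside the margin.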